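`c1(-c2n(nc[c:3]2[Cl:8])C)cc(oc1)C(=O)N[C@@H]1[C@H](CNC1)c1ccc(F)c(c1)F.[c:5]1(ccc(F)cc1)[O-:9]`

Two bonds are at stake here, C3-O9 and C3-Cl8, in this reaction: `c1(-c2n(nc[c:3]2[Cl:8])C)cc(oc1)C(=O)N[C@@H]1[C@H](CNC1)c1ccc(F)c(c1)F.[c:5]1(ccc(F)cc1)[O-:9]>>[O:9]([c:5]1ccc(cc1)F)[c:3]1c(n(C)nc1)-c1coc(c1)C(=O)N[C@H]1CNC[C@@H]1c1ccc(c(F)c1)F.[Cl-:8]`.

On the left, the substrate carries Cl8 on C3, a carbon of a five-membered ring with two adjacent nitrogens. The neighbouring carbon of that ring bears a furan ring, and the furan ring holds the amide side chain. The 4-fluorophenoxide carries its negative charge on O9, and O9 is bonded to C5. On the right, C3-O9 is a new bond, C3-Cl8 is lost, and Cl8 stands alone as chloride with the negative charge.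

As drawn, the step is an attack of an anionic nucleophile at a halogen-bearing aromatic carbon.

How high is the barrier of this step? Does one number describe it, or several? And from where is it counted?

Energies are gas-phase electronic energy, counted from the isolated molecules, unless noted. The coordinates and energies were produced by a neural network potential, OrbMol v2. In this setting the saddle point has a 6.3 kcal/mol barrier, in electronic energy, above the separate molecules. The path was traced from one starting conformer.

What happens to that number when the kind of energy changes? The treatment of low modes after Grimme gives each vibration an entropy between that of a harmonic oscillator and that of a free rotor, closer to the rotor the softer the vibration, while zero-point energy and enthalpy stay harmonic. Free energy (298 K and 1 atm, low modes treated after Grimme) in place of electronic energy lifts the barrier from the separate molecules by 15.4 kcal/mol. The saddle point then stands at a 21.7 kcal/mol barrier, in free energy, above the isolated molecules.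

Does the choice of zero change the number too? The two reactants can be counted apart or as the pair that they form. The same saddle point also has a 32.5 kcal/mol barrier, in electronic energy, above the partners' complex. From the two partners' complex the electronic barrier is 26.2 kcal/mol higher than from the separate molecules. In free energy, the same saddle point has a 33.6 kcal/mol barrier, in free energy, above the two partners' complex.

Where does the step lead? This step has a reaction energy of -35.4 kcal/mol, in electronic energy, between the path's two minima, with the products together as one complex (a count from the complex of the reactants, not from the isolated molecules). The potential mimics ωB97M-V in def2-TZVPD. To match DFT on similar steps, the energy of the saddle point was lowered by three tenths of a kcal/mol.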